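The forecaster could see the two structures and the bonds that change, and it could see no number of the calculation. As drawn, the reaction runs `CN=[C:2]=[N:9]C.c1ccc([C:5](=[O:7])[OH:4])nc1>>C/N=[C:2](/[NH:9]C)[O:7][C:5](c1ccccn1)=[O:4]`. As drawn, from left to right, this step is an addition of a carboxylic acid to a carbodiimide over a ring of six, giving the O-acylisourea. Partner A is `CN=[C:2]=[N:9]C`, which bears C2 and N9, and partner B is `[O:7]=[C:5]([OH:4])c1ccccn1`, which bears O4, C5, O7 and H4.

What does the drawing settle? C2 is double-bonded to N9 and to the second nitrogen, and each nitrogen bears a methyl group. In partner B, C5 carries O7, O4 with H4 on it, and the pyridine ring. Two bonds form and one breaks: N9-H4 and C2-O7 form, and O4-H4 breaks. On the product side, N9-C2 drops to a single bond, O7-C5 drops to a single bond, and C5-O4 rises to a double bond.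

What should happen at the saddle point? The forecaster pictured a concerted step in which O7 would attack C2 while H4 passed from O4 to N9. The forecaster reasoned that the proton shift and the carbon-oxygen bond formation should reinforce each other. C2 should grow more positive as H4 moved toward N9, and O7 should then add more readily. The forecaster argued that the pyridine ring should ease the proton transfer and should lower the barrier a little. The forecaster judged that a real barrier should remain all the same. The forecaster expected H4 to stand roughly midway between O4 and N9. The forecaster reasoned that the addition of O7 to C2 should lag behind the proton motion, so C2-O7 should still be fairly long. The forecaster concluded that the transition state should be central.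

How high is the climb? What follows is free energy (low modes after Grimme, 1 atm) at ωB97M-V/def2-TZVP on geometries from B3LYP-D3(BJ)/def2-SVP in the gas phase wherever nothing else is named, with each barrier counted from the complex of the two partners. The calculation arrives at a barrier in free energy (low modes after Grimme, 1 atm) above the complex of the two partners at ωB97M-V/def2-TZVP//B3LYP-D3(BJ)/def2-SVP in the gas phase that comes to 14.2 kcal/mol. The blind forecast of 20.0 kcal/mol for the barrier in free energy (low modes after Grimme, 1 atm) above the complex of the two partners at ωB97M-V/def2-TZVP//B3LYP-D3(BJ)/def2-SVP in the gas phase came out 5.8 kcal/mol too high.

Where does the path end? Past the saddle point comes a -6.4 kcal/mol reaction energy in free energy (low modes after Grimme, 1 atm) between the minima at the two ends of the path at ωB97M-V/def2-TZVP//B3LYP-D3(BJ)/def2-SVP in the gas phase.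

What does each partner pay for its new shape? The electronic distortion energy of partner B at B3LYP-D3(BJ)/def2-SVP in the gas phase, 45.0 kcal/mol, is larger than that of partner A, 13.3 kcal/mol. Set against these costs stands an electronic interaction energy of -58.0 kcal/mol between the two distorted partners at the transition state at B3LYP-D3(BJ)/def2-SVP in the gas phase.

Where does the proton stand? The acid begins with an O4-H4 distance of 1.00 Å at the reactant end of the path, and the saddle point has an O4-H4 distance of 1.37 Å at the transition state. On the receiving side the optimised structure has an N9-H4 distance of 1.15 Å. The forecast of 1.30 Å for N9-H4 came out 0.15 Å too long. The finished bond comes to an N9-H4 distance of 1.02 Å at the product end of the path.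

And the heavy atoms? The saddle point holds them at a C2-O7 distance of 2.12 Å at the transition state. The forecast of 1.85 Å for C2-O7 came out 0.27 Å too short. The finished bond comes to a C2-O7 distance of 1.41 Å at the product end of the path.

Which way does charge move? The charges are IAO charges and the bond orders are of Wiberg's kind, in the IAO basis, at B3LYP-D3(BJ)/def2-SVP. The gap from the HOMO of partner A to the LUMO of partner B at B3LYP-D3(BJ)/def2-SVP, 4.9 eV, is smaller than the gap from the HOMO of partner B to the LUMO of partner A at B3LYP-D3(BJ)/def2-SVP, 8.1 eV. Partner A has given up 0.25 e of charge at the transition state, and partner B has taken up 0.25 e of charge at the transition state. At O4 the calculation pairs O4 with a charge of -0.49 e at the reactant end of the path with O4 with a charge of -0.53 e at the transition state.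

What moves with what along the path? Along the path the bonds change in one stage. Along the path O4-H4 and N9-H4 change together. Along the path C2-O7 lags behind N9-H4.

How far has each bond come at the saddle point? The bond order of N9-H4 at the transition state, 0.57, is larger than that of C2-O7, 0.21. N9-H4 stands at 61% of its change in bond order at the transition state, and O4-H4 stands at 62% of its change in bond order. C2-O7 stands at 23% of its change in bond order. On average the three forming and breaking bonds stand at 48% of their change in bond order. The blind forecast that the transition state would be central holds: the saddle point is central.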